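Student: How high is the barrier for splitting `C=[CH:3]/[CH:2]=[C:5](/N)[N:9](N)N` into `C#CN` and `C=CN(N)N`, and what does the transition state look like?

Tutor: Let me begin where a forecaster began who saw only the structures. To the forecaster the four reacting atoms made a tight four-centre arrangement, and such an arrangement was expected to be electronically unfavourable. The forecaster reasoned that the carbon-carbon bond to be cut joins two trigonal carbons and should therefore be strong. The forecaster thought that conjugation in the diene would stiffen that bond further. The forecaster also reasoned that the products would give up the conjugation of the reactant, so the barrier was expected to be very high.

Some relief was expected from the lone pair on N9, which the forecaster pictured bonding to C3 while N9 was still attached to C5. The amino group on C5 should, in the forecaster's view, steady positive charge arising at C5.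

On the geometry, the forecaster judged the bond from C5 to N9 to be the weaker and more polarisable of the two breaking bonds. With help from the amino group it should be strongly stretched. The forecaster expected the bond from C2 to C3 to be clearly elongated but less so, since C3 would have to accept N9 while releasing C2. With both breaking bonds stretched and the products above the reactant, the forecaster concluded that the transition state would be late.

Before the numbers, let us fix the labels on the drawn structures: `C=[CH:3]/[CH:2]=[C:5](/N)[N:9](N)N>>N[C:5]#[CH:2].C=[CH:3][N:9](N)N`. N9 carries two amino groups, and C5 carries one. N9-C3 forms. C2-C3 breaks and N9-C5 breaks. C2 and C5 leave as the aminoalkyne, while C3 keeps its vinyl partner and takes N9 with it. At the transition state the reacting atoms form a ring of four atoms.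

The RGD1 data set reports no path followed from this saddle point at a DFT level; it assigned the saddle point to this reaction with a trained classifier. The saddle point and the energies are the set's: electronic energies at B3LYP-D3/TZVP in the gas phase, each side as the set optimised it, each molecule on its own. Ours, at B3LYP-D3(BJ)/def2-SVP on the set's geometries, are the bond orders (Wiberg, IAO basis) and the IAO charges.

Take the carbon-carbon bond to begin with. The optimised saddle point has C2-C3 measuring 2.09 Å at the transition state. For this distance, the forecast of 1.90 Å for C2-C3 was 0.19 Å too short.

Next comes the bond between nitrogen and C5, where the geometry shows N9-C5 measuring 1.53 Å. The forecast of 2.20 Å for N9-C5 was 0.67 Å too long. The bond orders speak to the same pair: the bond order of C2-C3 at the transition state, 0.43, is smaller than that of N9-C5, 0.79. The new bond appears with N9-C3 measuring 1.55 Å at the transition state and a bond order of 0.83 for N9-C3.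

How far has each bond come? In shares of the change, N9-C3 has made 73% of its change in bond order, and C2-C3 has made 61% of its change in bond order. By contrast, N9-C5 has made 25% of its change in bond order. Over all three, on average the three forming and breaking bonds stand at 53% of their change in bond order. As to the position of the saddle point, the blind forecast that the transition state would be late does not hold: the saddle point is central.

Now the energies. The products stand at a 38.6 kcal/mol reaction energy. The way back has a reverse barrier of 45.6 kcal/mol above the separate products. In the forward direction the calculation finds a barrier above the reactant that comes to 84.1 kcal/mol. On that height, the blind forecast of 95.0 kcal/mol for the barrier was 10.9 kcal/mol too high.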